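Two drawn bonds define the step `C1COC([c:13]2[cH:11][cH:1][c:7]([O:5][CH2:2][CH:6]=[CH2:10])[cH:4][cH:8]2)O1>>C1COC([C:13]2=[CH:11][C@@H:1]([CH2:10][CH:6]=[CH2:2])[C:7](=[O:5])[CH:4]=[CH:8]2)O1`: C1-C10 forms and O5-C2 breaks. As drawn, from left to right, this step is a Claisen-type [3,3]-sigmatropic rearrangement of an allyl vinyl or allyl aryl ether, sulfide or amine. In `[CH2:10]=[CH:6][CH2:2][O:5][c:7]1[cH:1][cH:11][c:13](C2OCCO2)[cH:8][cH:4]1`, O5 joins the benzene ring carbon C7 to an allyl chain, with C2 as the methylene on oxygen, C6 in the middle and C10 as the methylene end. C1 is a ring neighbour of C7, and C13, across the ring from C7, carries a five-membered ring with two oxygen atoms. In `[CH2:2]=[CH:6][CH2:10][C@@H:1]1[CH:11]=[C:13](C2OCCO2)[CH:8]=[CH:4][C:7]1=[O:5]`, C1 bears one hydrogen and the chain through C10, while C2 is the methylene end of that chain. C7-O5 rises to a double bond, C2-C6 rises to a double bond and C6-C10 drops to a single bond. Around the six-membered ring, C11-C13 and C8-C4 rise to double bonds, while C1-C7, C1-C11, C7-C4 and C13-C8 drop to single bonds.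

C1, C7, O5, C2, C6 and C10 make up the ring of reacting atoms at the saddle point, and its shape there is a chair. The saddle point and the minima on both sides were optimised at B3LYP-D3(BJ)/def2-SVP in the gas phase; PBE0-D3(BJ)/def2-TZVP and ωB97X-D/def2-TZVP are single points on those geometries. Two questions stay open. What does each of the other two levels do to the barrier of this saddle point? And how high does that barrier stand at each level? Here the level is B3LYP-D3(BJ)/def2-SVP in the gas phase, energies are told in electronic energy and a barrier is measured from the reactant at its lowest located minimum, save where something else is named. Set against B3LYP-D3(BJ)/def2-SVP, PBE0-D3(BJ)/def2-TZVP//B3LYP-D3(BJ)/def2-SVP moves the barrier, counted from the reactant at its lowest located minimum, by 0.9 kcal/mol: the two values count as about the same; both barriers are in electronic energy in the gas phase. For the remaining level, set against B3LYP-D3(BJ)/def2-SVP, ωB97X-D/def2-TZVP//B3LYP-D3(BJ)/def2-SVP raises the barrier, counted from the reactant at its lowest located minimum, by 5.7 kcal/mol; both barriers are in electronic energy in the gas phase. As for the height of the saddle point, on the geometries optimised at B3LYP-D3(BJ)/def2-SVP, the saddle point's and those of the minima on both sides, the barrier in electronic energy above the reactant at its lowest located minimum in the gas phase comes to 35.2 kcal/mol at B3LYP-D3(BJ)/def2-SVP, 36.1 kcal/mol at PBE0-D3(BJ)/def2-TZVP and 40.9 kcal/mol at ωB97X-D/def2-TZVP.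

What remains is the other end of the path, the energy of the product relative to the reactant. For the passage from the ether to the ring ketone, the calculation gives a reaction energy of 9.2 kcal/mol in electronic energy between the reactant and the product, each at its lowest located minimum at B3LYP-D3(BJ)/def2-SVP in the gas phase. The next level brings a reaction energy of 8.6 kcal/mol in electronic energy between the reactant and the product, each at its lowest located minimum at PBE0-D3(BJ)/def2-TZVP//B3LYP-D3(BJ)/def2-SVP in the gas phase. The remaining level brings a reaction energy of 7.3 kcal/mol in electronic energy between the reactant and the product, each at its lowest located minimum at ωB97X-D/def2-TZVP//B3LYP-D3(BJ)/def2-SVP in the gas phase.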